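An acetyl group on one side and a thiophene ring on the other: those are the groups you see at the reacting atoms of `CC(=O)[C:1]#[N+:6][O-:5].c1csc([C:3]#[CH:2])c1>>CC(=O)[c:1]1[n:6][o:5][c:3](-c2cccs2)[cH:2]1`. As drawn, from left to right, this step is a 1,3-dipolar cycloaddition of a nitrile oxide to an alkyne.

Start with the left-hand molecule. C1 is the carbon of the nitrile oxide, joined to N6 by a triple bond, and N6 in turn is joined to O5. What about the formal charges? N6 carries the positive one and O5 the negative one. On its other side, C1 is bonded to the carbonyl carbon of the acetyl group, and that group is drawn the same on both sides of the arrow.

Now the partner. C2 and C3 are the two carbons of the triple bond. What does each of them carry? C2 bears one hydrogen, and it is the open end of the alkyne. C3 bears the thiophene ring, attached through the ring carbon next to the sulfur.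

Which end of the nitrile oxide meets which carbon? As drawn, C1 meets C2, and O5 meets C3. Two bonds form: C1-C2 and O5-C3. The triple bond C2-C3 drops to a double bond, and the triple bond C1-N6 drops to a double bond as well. N6-O5 is drawn as a single bond on both sides, and the two formal charges are gone on the right.

What is new in the product is a five-membered isoxazole ring, in which C1 bears the acetyl group, C2 its hydrogen and C3 the thiophene ring.

Electronic energies in the gas phase, barriers from the separated molecules; both levels on geometries from B3LYP-D3(BJ)/def2-SVP. This step's barrier reads 8.8 kcal/mol at B3LYP/def2-SVP and 3.8 kcal/mol at B3LYP-D3(BJ)/def2-SVP, a move by -5.0 kcal/mol. For that change the class's median is -6.7 kcal/mol over 107 steps computed alike; eight of ten lie between -8.5 kcal/mol and -5.2 kcal/mol; this step lies over the upper end of that span. What to allow for on a next step of this class computed alike: 1.8 kcal/mol around the barrier at B3LYP/def2-SVP with the class's median added, as in eight of ten or more of these steps. Held against this step: the sum, 2.1 kcal/mol, lies 1.7 kcal/mol from the barrier at B3LYP-D3(BJ)/def2-SVP, 3.8 kcal/mol: inside the allowance.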